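Take the reaction as drawn, `N#C[C:1]1=[C:7](C#N)[C@@:3]2(c3ccccc3Cl)[CH:8]=[CH:2][C@@H:4]1[CH2:11][CH2:5]2>>N#C[c:1]1[c:7](C#N)[c:3](-c2ccccc2Cl)[cH:8][cH:2][cH:4]1.[CH2:11]=[CH2:5]`, and start with what stands on and next to the reacting atoms. C3 carries an ortho-chlorophenyl group, C1 and C7 each carry a cyano group, C4, C8 and C2 each carry one hydrogen, and C5 and C11 are methylene carbons. As drawn, from left to right, this step is a retro-Diels-Alder loss of an alkene from a bicyclooctadiene to an arene.

What is the reactant, then? You have two bridgeheads, C3 and C4, joined by three bridges of two carbons each. One bridge is C7 and C1, a double bond with its two cyano groups. Another is C8 and C2, a double bond with one hydrogen on each carbon. The third is C5 and C11, two methylene groups joined by a single bond. C3 is a quaternary carbon, bonded to C7, C8, C5 and the chlorophenyl ring. C4 is bonded to C1, C2, C11 and its hydrogen.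

Which bonds must break? Two of them: C3-C5 and C4-C11, the links from the saturated bridge to the two bridgeheads. C3-C5 starts at the carbon with the chlorophenyl group, and C4-C11 starts at the carbon with the hydrogen. Does any new connection form? None does: every bond on the right links atoms already linked on the left. C11-C5 rises to a double bond, and that unit leaves as ethene, `C=C`. In the same step, C3-C7, C3-C8, C1-C4 and C4-C2 gain double-bond character. C7-C1 and C2-C8, double bonds as drawn on the left, are arene ring bonds on the right.

What is new in `N#C[c:1]1[cH:4][cH:2][cH:8][c:3](-c2ccccc2Cl)[c:7]1C#N`? A benzene ring of C1, C7, C3, C8, C2 and C4, with the chlorophenyl group on C3, cyano groups on C7 and C1, and hydrogen on C8, C2 and C4.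

Both barriers count from the reactant at its lowest located minimum, at B3LYP-D3(BJ)/def2-SVP, with geometries and harmonic frequencies of that level, as an ideal gas at 298.15 K and 1 atm; in this class one molecule passes through the saddle point. Added here are the changes in zero-point energy and thermal enthalpy and the entropy term, which is minus the temperature times the change in entropy. 30.0 kcal/mol in electronic energy, 26.4 kcal/mol in free energy: a correction of -3.6 kcal/mol. By itself the entropy term is -1.2 kcal/mol: on one molecule's way to the saddle point, translation and nearly all rotation stay as they were. In the 113 reactions counted for this class the median correction is -3.0 kcal/mol, four in five from -3.4 kcal/mol to -2.7 kcal/mol; here it lies under that range. What to try on a further reaction of the class: take off 3.0 kcal/mol, allow a margin of 0.4 kcal/mol; at least four cases in five stayed inside that. Here: 27.0 kcal/mol with the median correction, 26.4 kcal/mol by the calculation: 0.6 kcal/mol apart, outside the margin.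

How often such an estimate holds was counted on some computed cases of the class; for further cases it may hold less often.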